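Handed the reaction `C[CH2:5][C@@H:6](C#N)[O:4][CH:8]=[O:7]>>C/[CH:5]=[CH:6]/C#N.[O:4]=[CH:8][OH:7]`, the forecaster pictured the carbonyl oxygen O7 reaching back over a six-membered ring to take H5 from C5 as C6-O4 let go. As drawn, from left to right, this step is an ester pyrolysis (syn elimination of an acid from a carboxylic or carbonic ester). C6 carries the cyano group and the ester oxygen O4, and C5 carries the methyl group. In the drawn structures H5-O7 forms, and H5-C5 and C6-O4 break. C5-C6 rises to a double bond, O4-C8 rises to a double bond, and C8-O7 drops to a single bond.

The forecaster reasoned that the barrier would be set mainly by the bond breaking to be paid for before the new carbon-carbon pi bond and oxygen-hydrogen bond are built. The forecaster judged that the cyano group would act in two opposed ways. It should stabilize the alkene-like character of the transition state by conjugation. It should also withdraw electron density from C6 and so resist the partial positive charge expected there. The methyl group on C5 should help slightly by making the beta hydrogen more easily released. The forecaster argued that a formate would be a fairly good leaving partner. The tight cyclic arrangement should cost some entropy relative to the flexible ester. From these considerations the forecaster inferred a figure for the free-energy barrier. For the geometry, the forecaster expected H5 to sit a bit closer to O7 than to C5. With the hydrogen shared between them and the carbon-oxygen bond long but unbroken, the forecaster judged the transition state to be central.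

For the energies that follow, unless something else is named, barriers are counted from the minimum at the reactant end of the path and given in free energy (low modes after Grimme, 1 atm), in the gas phase, at ωB97M-V/def2-TZVP//B3LYP-D3(BJ)/def2-SVP. The path has a single stage. How high is the saddle point? On the geometries optimised at B3LYP-D3(BJ)/def2-SVP, the saddle point's and those of the minima on both sides, the barrier in free energy (low modes after Grimme, 1 atm) above the minimum at the reactant end of the path in the gas phase comes to 41.4 kcal/mol at B3LYP-D3(BJ)/def2-SVP, 43.8 kcal/mol at B3LYP/6-31G(d), 50.2 kcal/mol at M06-2X/6-311+G(d,p), 46.6 kcal/mol at ωB97X-D/def2-TZVP and 47.4 kcal/mol at ωB97M-V/def2-TZVP. Set against the last of these values, the blind forecast of 44.0 kcal/mol for the barrier in free energy (low modes after Grimme, 1 atm) above the minimum at the reactant end of the path at ωB97M-V/def2-TZVP//B3LYP-D3(BJ)/def2-SVP in the gas phase lies 3.4 kcal/mol under the calculated value. The step comes with a reaction energy of 0.9 kcal/mol at ωB97M-V/def2-TZVP//B3LYP-D3(BJ)/def2-SVP in the gas phase, in free energy (low modes after Grimme, 1 atm), between the minima at the two ends of the path. Going from the gas phase to the SMD (solvation model based on density) continuum model of acetonitrile at B3LYP-D3(BJ)/def2-SVP, in electronic energy, moves the barrier, counted from the reactant at its lowest located minimum, by 0.2 kcal/mol: the two values count as about the same. Going from the gas phase to the SMD (solvation model based on density) continuum model of toluene at B3LYP-D3(BJ)/def2-SVP, in electronic energy, moves the barrier, counted from the reactant at its lowest located minimum, by 0.1 kcal/mol: the two values count as about the same.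

The hydrogen in transit comes next. The reactant end holds an H5-C5 distance of 1.10 Å at the reactant end of the path, and the optimised saddle point has an H5-C5 distance of 1.29 Å at the transition state. The forecast of 1.32 Å for H5-C5 is 0.03 Å longer than the calculated value and counts as a hit. On the receiving side, the product end has an H5-O7 distance of 0.98 Å at the product end of the path, and the saddle point has an H5-O7 distance of 1.34 Å at the transition state. The forecast of 1.28 Å for H5-O7 is 0.06 Å shorter than the calculated value and counts as a hit. The carbon-oxygen bond that breaks shows a C6-O4 distance of 1.44 Å at the reactant end of the path and then a C6-O4 distance of 2.01 Å at the transition state.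

The charges are IAO charges and the bond orders are of Wiberg's kind, in the IAO basis, at B3LYP-D3(BJ)/def2-SVP. The three bonds drawn as forming or breaking appear at the saddle point as H5-O7 with a bond order of 0.34 at the transition state, H5-C5 with a bond order of 0.48 and C6-O4 with a bond order of 0.35. The heavy-atom framework shows C5-C6 with a bond order of 1.31, O4-C8 with a bond order of 1.47 and C8-O7 with a bond order of 1.47. The migrating atom has H5 with a charge of 0.15 e at the reactant end of the path, and the saddle point has H5 with a charge of 0.27 e at the transition state. For the ester oxygen, the reactant end has O4 with a charge of -0.34 e at the reactant end of the path, and the saddle point has O4 with a charge of -0.44 e at the transition state.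

How far have the bonds come? H5-O7 stands at 42% of its change in bond order. H5-C5 stands at 50% of its change in bond order. C6-O4 stands at 61% of its change in bond order. The three forming and breaking bonds have made 51% of their change in bond order on average, with a synchronicity of 0.90 at the transition state. The blind forecast that the transition state would be central holds: this is a central transition state.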